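`Br[c:5]1o[cH:7][cH:4][cH:6]1.O=C[C:3](Br)=[CH2:8]`

Two carbon-carbon bonds have to be made here: C5-C8 forms and C7-C3 forms. Nothing is cut outright. The furan `Br[c:5]1o[cH:7][cH:4][cH:6]1` carries a bromine on C5, and its partner `O=C[C:3](Br)=[CH2:8]` carries a bromine and an aldehyde group on C3, with C8 as the methylene end. Inside the furan, C5-C6 drops to a single bond and C4-C7 drops to a single bond, while C6-C4 rises to a double bond. In the alkene, C8-C3 drops to a single bond. The product `O=C[C@@:3]1(Br)[C@@H:7]2O[C@@:5](Br)([CH:6]=[CH:4]2)[CH2:8]1` is a bicycle bridged by the furan oxygen. At the transition state the reacting atoms form a ring of six, and its shape is endo, with the aldehyde partner s-cis.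

How high is the climb to that saddle point? And how does the answer depend on the kind of energy that is quoted? A convention comes ahead of any value: barriers are counted from the separated molecules; unless something else is named they are given in electronic energy, in the gas phase, at ωB97M-V/def2-TZVP//B3LYP-D3(BJ)/def2-SVP.

For this saddle point the calculation finds a barrier in electronic energy above the separated molecules at ωB97M-V/def2-TZVP//B3LYP-D3(BJ)/def2-SVP in the gas phase that comes to 17.2 kcal/mol. That is the bare starting value. What does the vibrational ground level do to it? As for that correction, going from electronic energy to electronic energy with zero-point energy at B3LYP-D3(BJ)/def2-SVP in the gas phase raises the barrier, counted from the separated molecules, by 1.1 kcal/mol. The resulting figure is a barrier in electronic energy with zero-point energy above the separated molecules at ωB97M-V/def2-TZVP//B3LYP-D3(BJ)/def2-SVP in the gas phase that comes to 18.3 kcal/mol. Next comes the thermal step, where going from electronic energy to enthalpy at B3LYP-D3(BJ)/def2-SVP in the gas phase moves the barrier, counted from the separated molecules, by 0.7 kcal/mol, which counts as about the same. Quoted that way, the same saddle point has a barrier in enthalpy above the separated molecules at ωB97M-V/def2-TZVP//B3LYP-D3(BJ)/def2-SVP in the gas phase that comes to 17.9 kcal/mol.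

What happens once two molecules becoming one is counted in free energy? Here going from electronic energy to free energy (harmonic, 1 atm) at B3LYP-D3(BJ)/def2-SVP in the gas phase raises the barrier, counted from the separated molecules, by 14.4 kcal/mol. The computed result is a barrier in free energy (harmonic, 1 atm) above the separated molecules at ωB97M-V/def2-TZVP//B3LYP-D3(BJ)/def2-SVP in the gas phase that comes to 31.6 kcal/mol. Changing the standard state leaves the structure alone and turns the figure into a barrier in free energy (harmonic, 1 M) above the separated molecules at ωB97M-V/def2-TZVP//B3LYP-D3(BJ)/def2-SVP in the gas phase that comes to 29.7 kcal/mol.

One refinement remains, and it concerns the softest vibrations. In the treatment after Grimme, the entropy of each vibration is placed between that of a harmonic oscillator and that of a free rotor, closer to the rotor the softer the vibration is, while zero-point energy and enthalpy stay harmonic. With it, going from electronic energy to free energy (low modes after Grimme, 1 atm) at B3LYP-D3(BJ)/def2-SVP in the gas phase raises the barrier, counted from the separated molecules, by 15.0 kcal/mol. At the other standard state this treatment yields a barrier in free energy (low modes after Grimme, 1 M) above the separated molecules at ωB97M-V/def2-TZVP//B3LYP-D3(BJ)/def2-SVP in the gas phase that comes to 30.3 kcal/mol. At one atmosphere the same treatment leaves a barrier in free energy (low modes after Grimme, 1 atm) above the separated molecules at ωB97M-V/def2-TZVP//B3LYP-D3(BJ)/def2-SVP in the gas phase that comes to 32.2 kcal/mol.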